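Let us put the step on the board and read the groups around the reacting atoms: `c1cc(ccc1)CCCN1[C@H](C[C@H](n2cc(nn2)/C=C/C(=O)NO)C1)[C@@]([O-:1])(OCC(F)(F)F)[NH2+:10]CCC.[nH:9]1[c:2](cccc1)=[O:8]>>C1[C@H](n2cc(nn2)/C=C/C(=O)NO)CN(CCCc2ccccc2)[C@H]1[C@@]([OH:1])(OCC(F)(F)F)[NH:10]CCC.[OH:8][c:2]1cccc[n:9]1`. In the substrate one carbon carries O1 with a formal negative charge, a trifluoroethoxy group, a ring carbon and N10. N10 bears a propyl group, a formal positive charge and H10. In the pyridone, H9 sits on the ring nitrogen N9, and C2, next to N9, bears O8 as a double bond. Comparing the two sides, we see that O1-H9 and H10-O8 form, while N10-H10 and N9-H9 break. O8-C2 becomes single.

The drawing shows a proton relay by way of 2-pyridone which converts a zwitterionic tetrahedral adduct into the neutral form.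

What should we make of this from the structures alone? One would expect the separated charges on nearby atoms to make the reactants very high in energy. The forecaster reasoned that neutralising them should release energy. The forecaster assumed that the pyridone would bridge O1 and N10 with little reorganisation, and that this would keep the barrier down. The forecaster mistakenly judged the ammonium group a fairly weak acid next to the pyridone's ability to give up its proton, though an ammonium group is normally the more acidic of the two. It reasoned that H10 should belong to N10 at the saddle, with N10-H10 stretched moderately and H10-O8 a short contact.

Now we measure. In the reactants, the two bonds that must break appear as N10-H10 at 1.04 Å in the path's first minimum and N9-H9 at 1.06 Å at the start of the path. Let us turn to the saddle point and its two moving hydrogens. O1-H9 at the transition state, 1.16 Å, is shorter than H10-O8, 1.54 Å, and N10-H10 at the transition state, 1.09 Å, is shorter than N9-H9, 1.34 Å. For the contact to O8, the blind guess of 1.42 Å for H10-O8 in the transition state came out 0.12 Å too short. Turning to the bond from N10, the guess of 1.15 Å for N10-H10 turned out 0.06 Å too long.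

What do the bond orders add? Wiberg bond orders were taken from GFN2-xTB. Around H9 we read an O1-H9 bond order of 0.49 in the transition state and an N9-H9 bond order of 0.38. Around H10 we read an H10-O8 bond order of 0.17 and an N10-H10 bond order of 0.72. The ring carbon and its oxygen show an O8-C2 bond order of 1.38.

How high is the saddle point? Barriers count from the starting minimum, as gas-phase electronic energy, save where noted; at the reactant end the molecules form a single complex. The neural network potential OrbMol v2 provided both geometries and energies. For our step the computation yields a barrier of 3.9 kcal/mol. The blind guess of 3.0 kcal/mol for the barrier turned out 0.9 kcal/mol too low. One initial conformer lies behind the barrier.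

And the products? Here we write down a -1.5 kcal/mol reaction energy between the path's two minima, where the products stay together as one complex. The potential approximates ωB97M-V/def2-TZVPD. The energy of the saddle point was lowered by three tenths of a kcal/mol, to match DFT on steps of this kind.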